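`C=[C:3]1[O:9][CH2:1]O[N:5]1C`

Which ring of atoms do the bonds change in when this molecule splits into two?

At the saddle point the reacting atoms C1, N5, C3 and O9 form a ring of four atoms, in this reaction: `C=[C:3]1[O:9][CH2:1]O[N:5]1C>>C[N:5]1O[CH2:1]1.C=[C:3]=[O:9]`. In this step, as in every member of its class, a carbon-nitrogen bond forms, a carbon-nitrogen bond breaks, a carbon-oxygen bond breaks and a carbon-oxygen single bond becomes a double bond; the members are steps that start from one molecule, all from two public data sets and recomputed here. The sorting looks at the changing bonds and at which of them share an atom, at nothing beyond in the molecule; the members hold up to 10 non-hydrogen atoms.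

Take the reactant, `C=[C:3]1[O:9][CH2:1]O[N:5]1C`, atom by atom. It is a five-membered ring made of C3, O9, C1, an unlabelled oxygen and N5. C3 is the ring carbon with a methylene group attached by a double bond, and its two ring neighbours are O9 and N5. O9 links C3 to C1, a ring methylene carbon with two hydrogens. The unlabelled oxygen links C1 to N5, and N5 carries a methyl group. Two ring bonds are lost: C1-O9 breaks and N5-C3 breaks. C1-N5 forms, and C3-O9 rises to a double bond. The new bond closes a three-membered ring of C1, N5 and the unlabelled oxygen, the oxaziridine `CN1CO1`. The ketene `C=[C:3]=[O:9]` is the other product: C3 now bears two double bonds, one to O9 and one to its methylene carbon.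

B3LYP-D3(BJ)/def2-SVP, gas phase, for energies, geometries and harmonic frequencies alike; in this class one molecule passes through the saddle point, and both barriers count from the minimum at the reactant end of the path. To the electronic barrier is added the change in zero-point energy, the energy that a molecule's vibrations keep even at absolute zero. The electronic barrier of this step, 67.7 kcal/mol, becomes 64.5 kcal/mol with zero-point energy: the correction amounts to -3.2 kcal/mol. 123 of this class's steps give a median correction of -1.9 kcal/mol; their middle four fifths span -2.9 kcal/mol to -1.2 kcal/mol; the step told here lies under that range. The rule to carry over: electronic barrier less 1.9 kcal/mol gives the barrier with zero-point energy, within 1.0 kcal/mol for at least four in five counted steps. What the median correction gives here, 65.8 kcal/mol, misses the computed 64.5 kcal/mol by 1.3 kcal/mol: outside the margin.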